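Question: for the step drawn as `Cc1ccc(/C=C/[C@@]2(C)CC[C@@](C)(/C=C/C3=C[C@H](O)[C@](C)([OH:2])C[C@@H]3O)O2)cc1.Cn1cc[n+:9]([C:5](C)=O)c1.CC(C)C(=O)[O-:4]>>Cc1ccc(/C=C/[C@@]2(C)CC[C@@](C)(/C=C/C3=C[C@H](O)[C@](C)([O:2][C:5](C)=O)C[C@@H]3O)O2)cc1.CC(C)C(=O)[OH:4].Cn1cc[n:9]c1`, how high does the barrier lie, and what lengths do H2-O4 and O2-H2 have at the transition state?

In the substrate, O2 is a hydroxyl oxygen that carries H2 and stands on a ring carbon that also bears a methyl group. In the acetyl methylimidazolium, the acetyl carbon C5 is bonded to the ring nitrogen N9, and the ring bears the positive charge. In the isobutyrate, O4 bears the negative charge. The bonds O2-C5 and H2-O4 form, while C5-N9 and O2-H2 break. In the products, O2 carries the acetyl group, O4 carries the former H2, and N9 is a neutral ring nitrogen. As drawn, the step is an acyl transfer from an acyl imidazolium ion to an alcohol, with a carboxylate taking the proton.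

The forecaster had the drawings, the bonds that change, the method and what was asked, and no number. The forecaster expected a single transition state for the whole step. It reasoned that a very reactive electrophile and a strong base in the gas phase would pull the barrier down. It also reasoned that the ion pair would have to give up part of its attraction, and that the methyl group and ring at the carbinol carbon would hinder the approach to C5. The forecaster judged that hindrance to be the main penalty. For the proton, the forecaster reasoned that an alkoxide would be less stable than a carboxylate. It expected H2 to leave O2 only once O2 was substantially bonded to C5. That bond should make O2 much more acidic, and H2 should then stand nearer to O4 than to O2. Both distances should be clearly stretched beyond normal bond lengths.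

OrbMol v2 (a neural network potential) supplied both geometries and energies. The potential was built to copy ωB97M-V with def2-TZVPD. A small network trained on similar steps at the potential's target DFT level corrected each electronic energy. In what follows, energies are gas-phase electronic energy, counted from the starting minimum; at the reactant end the molecules lie together as a single complex.

The calculation yields a barrier that comes to 13.0 kcal/mol. The blind forecast of 15.0 kcal/mol for the barrier lies 2.0 kcal/mol over the calculated value. The step as a whole has a -14.5 kcal/mol reaction energy between the two end minima, the products lying together as one complex. A single arrangement and conformer of the partners was followed, and a lower one may exist.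

Now the geometry of the changing bonds. GFN2-xTB gave the Wiberg bond orders. The new ester bond has O2-C5 of length 1.85 Å at the saddle point, with a bond order of 0.43 for O2-C5. This bond comes to an O2-C5 distance of 1.35 Å at the product end of the path. The bond between the acetyl carbon and the ring nitrogen shows a C5-N9 separation of 1.45 Å at the reactant end of the path. The optimised saddle point gives this bond a C5-N9 distance of 1.53 Å at the transition state, with a bond order of 0.82 for C5-N9.

The proton remains. Its new bond to the carboxylate oxygen comes to an H2-O4 distance of 0.99 Å at the end of the path. The saddle point gives this bond a bond order of 0.43 for H2-O4 in the transition structure, with H2-O4 at 1.21 Å in the transition state. The forecast of 1.17 Å for H2-O4 is 0.04 Å shorter than the calculated value. The hydroxyl bond that breaks shows O2-H2 of length 0.99 Å in the path's first minimum. In the saddle point this bond carries a bond order of 0.39 for O2-H2 at the saddle point, with O2-H2 measuring 1.22 Å at the saddle. The guess of 1.27 Å for O2-H2 is 0.05 Å longer than the calculated value. Zero-point energy is not part of the electronic energies, while a hydrogen moves in this step. Not drawn is a hydrogen bond at the saddle point, from a hydroxyl hydrogen of the substrate that stays on its atom to a carbonyl oxygen of the acetyl methylimidazolium. Not drawn is a hydrogen bond at all three points, from a hydroxyl hydrogen that stays on its atom to an oxygen (two bonds from O4). The drawing leaves out a hydrogen bond from the former H2 to a hydroxyl oxygen (three bonds from O2), present at the end. The path ends with the imidazole off the carbon, and a shallow adduct in between cannot be ruled out at the reference level.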